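In `C[N:4](N)/[C:8](N)=[CH:3]\[C:6](=O)O>>C[N:4](N)[C:6](=O)O.N[C:8]#[CH:3]`, N4-C6 has to be made and C6-C3 and N4-C8 have to be broken: what is the barrier of this step in two kinds of calculation on one set of geometries, and what does that give for a next step of its class?

The steps of one class all share one pattern of changing bonds between the same elements; in this step a carbon-nitrogen bond forms, a carbon-carbon bond breaks, a carbon-nitrogen bond breaks and a carbon-carbon double bond becomes a triple bond; the members are steps that start from one molecule, taken from a public data set and computed anew. The sorting looks at the changing bonds and at which of them share an atom, at nothing beyond in the molecule; the members hold up to 10 non-hydrogen atoms.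

The reactant `C[N:4](N)/[C:8](N)=[CH:3]\[C:6](=O)O` is an alkene with its double bond between C8 and C3. C8 bears an amino group and N4, and N4 bears a methyl group and a second amino group. C3 bears one hydrogen and C6, the carbon of a carboxylic acid group. As drawn, N4 and C6 stand cis across the double bond. The reacting atoms run N4, C8, C3, C6 in a chain, and at the saddle point they form a ring. The one molecule splits into two. The new N4-C6 bond makes `C[N:4](N)[C:6](=O)O` a carbamic acid, with N4 now bearing C6, the methyl group and the amino group. The other fragment, `[CH:3]#[C:8]N`, is an alkyne: C8-C3 rises to a triple bond, with the amino group on C8 and the hydrogen on C3.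

Counted from the minimum at the reactant end of the path: electronic energies, gas phase, geometries from B3LYP-D3(BJ)/def2-SVP throughout. This step's barrier reads 87.2 kcal/mol at B3LYP/def2-SVP and 87.0 kcal/mol at B3LYP-D3(BJ)/def2-SVP, a move by -0.2 kcal/mol. Its class, 56 steps computed alike, has a median of -0.1 kcal/mol for that change, with eight of ten from -1.1 kcal/mol to +0.5 kcal/mol: this step lies inside that span. A small median move, -0.1 kcal/mol: the allowance is what to mind; what carries over to a next step computed alike is the barrier at B3LYP/def2-SVP plus the class's median, with an allowance of 1.0 kcal/mol, as an estimate of the barrier at B3LYP-D3(BJ)/def2-SVP: it held in eight of ten or more of these steps. With nothing added this step's barriers at B3LYP/def2-SVP and at B3LYP-D3(BJ)/def2-SVP lie 0.2 kcal/mol apart; adding the median gives 87.1 kcal/mol and leaves 0.1 kcal/mol: within the allowance. This step belongs to the 56 steps counted.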